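What could the forecaster see, and what was hidden? In view were the drawn structures, the list of bonds that change and the question asked. Out of view was every length, every bond order and every energy. To name the molecules: partner A is `C[C:8](C)=[NH+:9][C-:5](N)N`, which bears C5, C8 and N9, and partner B is `[H][H]`, which bears Ha and Hb. As drawn, C5 carries a formal negative charge and two amino groups, N9 a formal positive charge, and C8 two methyl groups. C5-Hb forms, C8-Ha forms and Ha-Hb breaks, so the reacting atoms close a ring of five.

The forecaster pictured the lone pair on C5 pushing into the antibonding orbital of the hydrogen molecule. It reasoned that Hb would go to C5 like a proton, while Ha would be handed to C8 like a hydride. The forecaster thought the two amino groups would make C5 a strong donor and so bring the barrier down. It thought the methyl groups on C8 would blunt the receiving end. The forecaster expected C8-Ha to be still long at the saddle point. It expected Ha-Hb to be stretched but not yet parted, and so it guessed a central transition state.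

What has to be known before any of this can be weighed? The geometry comes at the start. The calculation gives a saddle point with lengths of 2.00 Å for C5-Hb and 1.69 Å for C8-Ha and 0.90 Å for Ha-Hb at the transition state, and with a single imaginary frequency of 512i cm-1. For reference, the calculation puts Ha-Hb at 0.77 Å at the reactant end of the path.

How far have the bonds changed? A convention is needed for that: by bond order is meant the Wiberg bond order in the IAO basis, by charge the IAO charge, at B3LYP-D3(BJ)/def2-SVP. With it, the calculation finds that the three forming and breaking bonds have made 27% of their change in bond order on average at the transition state. For the two bonds to Ha, at the transition state, Ha-Hb and C8-Ha are about equally far along. Which way does charge move? By the calculation, partner B has taken up 0.14 e of charge at the transition state.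

How high is the climb? Again a convention has to stand ahead of the number: the level is ωB97M-V/def2-TZVP//B3LYP-D3(BJ)/def2-SVP in the gas phase and the energies are given in electronic energy, unless something else is named; a barrier is counted from the complex of the two partners. The calculation gives a barrier of 7.6 kcal/mol in electronic energy above the complex of the two partners at ωB97M-V/def2-TZVP//B3LYP-D3(BJ)/def2-SVP in the gas phase. Does the choice of functional matter? The calculation finds that on this one geometry the barrier in electronic energy above the complex of the two partners in the gas phase comes to 6.8 kcal/mol at B3LYP-D3(BJ)/def2-SVP, 10.5 kcal/mol at M06-2X/def2-TZVP and 7.6 kcal/mol at ωB97M-V/def2-TZVP. At the far end of the path the calculation gives a reaction energy of -69.7 kcal/mol in electronic energy between the minima at the two ends of the path at ωB97M-V/def2-TZVP//B3LYP-D3(BJ)/def2-SVP in the gas phase.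

Now the guesses, one by one. On the bond to the carbon with the methyl groups: the blind forecast of 1.70 Å for C8-Ha at the transition state came out 0.01 Å too long, which counts as a hit. On the bond within the hydrogen molecule: the forecast of 1.02 Å for Ha-Hb came out 0.12 Å too long, which counts as a hit. On the place of the saddle point along the path: the blind forecast that the transition state would be central does not hold: the transition state is early. On the height of the climb: the blind forecast of 22.0 kcal/mol for the barrier in electronic energy above the complex of the two partners at ωB97M-V/def2-TZVP//B3LYP-D3(BJ)/def2-SVP in the gas phase came out 14.4 kcal/mol too high.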